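`C[N:2]([SiH3:1])[C:6](c1ccncc1)=[O:9]>>C/[N:2]=[C:6](\c1ccncc1)[O:9][SiH3:1]`

`C[N:2]([SiH3:1])[CH:6]=[O:9]>>C/[N:2]=[CH:6]/[O:9][SiH3:1]`

Read from left to right, both reactions drawn here are of one class: each is a 1,3-shift of a silyl group from nitrogen to oxygen.

What stays the same in both reactions is the reacting core. N2 carries a methyl group and a silyl group, whose silicon is Si1. N2 is also bonded to the carbonyl carbon C6, and C6 is double-bonded to O9. Each starting molecule is an amide with a silyl group on its nitrogen.

In both reactions the Si1-O9 bond forms and the Si1-N2 bond breaks. N2-C6 rises to a double bond, and C6-O9 drops to a single bond. The methyl group stays on N2 throughout.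

The one group changed is the group on C6. In the 4-pyridyl member, C6 carries a pyridine ring, attached through the ring carbon opposite the ring nitrogen. In the hydrogen member, C6 carries a plain hydrogen, and the starting molecule is a formamide. This group therefore sits directly on a reacting atom: C6 makes no bond to Si1, but its bonds to N2 and O9 both change order. The bond from C6 to the group itself stays intact.

Each product is a silyl imidate, with the silyl group on O9 and a carbon-nitrogen double bond between C6 and N2.

The numbers compared are electronic energies in the gas phase; a gap is called only where it is larger than 1.0 kcal/mol; the energies at both levels rest on the geometries optimised at B3LYP-D3(BJ)/def2-SVP; the zero of both barriers is the reactant at its lowest located minimum.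

At B3LYP-D3(BJ)/def2-SVP one finds a barrier of 12.5 kcal/mol for the 4-pyridyl member and of 16.5 kcal/mol for the hydrogen member; between the two lies a gap of 4.0 kcal/mol, the 4-pyridyl member being the lower.

At ωB97M-V/def2-TZVP, the 4-pyridyl member has a barrier of 10.8 kcal/mol and the hydrogen member one of 13.9 kcal/mol: the two lie 3.1 kcal/mol apart, and the 4-pyridyl member has the lower barrier.

The 4-pyridyl member's barrier moves by -1.7 kcal/mol from B3LYP-D3(BJ)/def2-SVP to ωB97M-V/def2-TZVP, the hydrogen member's by -2.6 kcal/mol: the gap (the hydrogen member's barrier less the 4-pyridyl member's) goes from +4.0 kcal/mol to +3.1 kcal/mol and so moves by 0.9 kcal/mol.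

For the 244 pairs counted in this class, which 171 reactions make up, the sizes of the moves have these medians: 2.1 kcal/mol for a barrier, 0.4 kcal/mol for a gap; for eight of ten gaps the move is 0.8 kcal/mol or less; the order that is called at B3LYP-D3(BJ)/def2-SVP, in 162 pairs, stands at ωB97M-V/def2-TZVP in 134, is turned round in none and is too close to call in 28; the count holds this pair too.

With a further pair of the class in view, carry the gap over from B3LYP-D3(BJ)/def2-SVP to ωB97M-V/def2-TZVP unchanged and allow 0.8 kcal/mol, which covers eight cases of ten; a barrier by itself moves by 2.1 kcal/mol in the median, at least twice as far as a gap (0.4 kcal/mol); how true either level is lies outside these numbers.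

For this pair the gap's move is 0.9 kcal/mol: beyond the 0.8 kcal/mol of eight in ten; the pair's order holds: the 4-pyridyl member has the lower barrier at B3LYP-D3(BJ)/def2-SVP and at ωB97M-V/def2-TZVP.

How often such an estimate holds was counted on some computed cases of the class; for further cases it may hold less often.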